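`O=[C:4]=[CH:2]C(F)(F)F.Fc1cc(F)cc([CH:6]=[O:9])c1>>O=[C:4]1[C@@H:2](C(F)(F)F)[C@@H:6](c2cc(F)cc(F)c2)[O:9]1`

`O=[C:4]=[CH:2]F.Fc1cc(F)cc([CH:6]=[O:9])c1>>O=[C:4]1[C@H:2](F)[C@H:6](c2cc(F)cc(F)c2)[O:9]1`

The two reactions shown share their class: either one, taken from left to right as drawn, is a [2+2] cycloaddition of a ketene with a carbonyl compound to a beta-lactone.

The single change between the two structures is the group on C2: the trifluoromethyl member carries a trifluoromethyl group there, and the fluoro member carries a fluorine atom. The left-hand side of each reaction holds two separate molecules. One is the ketene, in which C2 is doubly bonded to C4, and C4 is doubly bonded to an oxygen atom. The other is an aromatic aldehyde whose ring bears two fluorine atoms and whose carbon C6 is doubly bonded to O9. The right-hand side of each reaction holds one molecule, a beta-lactone, whose four-membered ring runs through C2, C4, O9 and C6. In both members, two bonds form, C2-C6 and C4-O9. C2-C4 drops to a single bond, and C6-O9 drops to a single bond. On the left-hand side the changed group stands directly on C2, an atom whose bonds change. On the right-hand side it stands on that same atom, now a ring carbon bonded to C4 and C6. In the trifluoromethyl member the group is attached through its own carbon, which bears the three fluorine atoms. In the fluoro member the fluorine atom is itself bonded to C2.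

A reaction energy is, for both members, the difference between the separate, relaxed molecules of the two sides, left-hand side subtracted from right-hand side; lower means more negative or less positive, and a lower member is named only where the two differ by more than 1.0 kcal/mol; what is compared throughout is the electronic reaction energy at B3LYP-D3(BJ)/def2-SVP; the same structures, those optimised in the gas phase, are used in both media.

The reaction energies in the gas phase are -27.7 kcal/mol (the trifluoromethyl member) and -39.9 kcal/mol (the fluoro member); the difference comes to 12.2 kcal/mol, and the lower value belongs to the fluoro member.

Taken in a conductor-like polarizable continuum model of acetonitrile, the reaction energy is -28.3 kcal/mol in the trifluoromethyl member's case and -40.7 kcal/mol in the fluoro member's, so that the fluoro member lies 12.4 kcal/mol lower.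

The difference, the fluoro member's reaction energy less the trifluoromethyl member's, is what a formal exchange would cost or give: the fluoro member's reaction forwards together with the trifluoromethyl member's backwards.

Between the gas phase and the conductor-like model of acetonitrile the shifts in reaction energy are -0.6 kcal/mol for the trifluoromethyl member, -0.8 kcal/mol for the fluoro member: the difference goes from -12.2 kcal/mol to -12.4 kcal/mol, a change of 0.2 kcal/mol.

For 461 pairs from 357 reactions of the class, the median sizes are 0.5 kcal/mol for the shift of a reaction energy and 0.3 kcal/mol for the change of a difference; in eight pairs out of ten the change stays at 0.8 kcal/mol or less; of 393 pairs with a lower member in the gas phase, that member is still the lower in the conductor-like model of acetonitrile in 383, the other one in none, and the call is too close in 10; this pair was itself counted.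

Looking ahead to the next pair of this class, take the difference in the conductor-like model of acetonitrile to be its value in the gas phase: within 0.8 kcal/mol of that value eight times out of ten; the lower member stays the lower in 383 of 393 pairs that can be ranked; for a single reaction energy the median shift is 0.5 kcal/mol, above the difference's 0.3 kcal/mol yet under two times that; agreement between the two settings is counted; the accuracy of the continuum model is a separate matter.

The rule, applied to this pair, misses by 0.2 kcal/mol, within the 0.8 kcal/mol allowed; and the fluoro member keeps the lower reaction energy from the gas phase to the conductor-like model of acetonitrile.

How often such an estimate holds was counted on some computed cases of the class; for further cases it may hold less often.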